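Begin with the drawing. In `F/[CH:7]=[CH:8]/[CH:4]=[CH2:1]` a fluorine is bonded to C7, at one terminus of the four-carbon chain C7, C8, C4, C1, and the other terminus, C1, is a bare methylene end. In `c1cc(C[CH:3]=[O:6])co1` the carbonyl carbon C3 carries one hydrogen and a methylene link to a furan ring, and O6 is bonded to C3 alone.

What has to be known next is which ends meet. The ortho connectivity is `F/[CH:7]=[CH:8]/[CH:4]=[CH2:1].c1cc(C[CH:3]=[O:6])co1>>F[C@@H:7]1[CH:8]=[CH:4][CH2:1][O:6][C@@H:3]1Cc1ccoc1`: C7-C3 and C1-O6 form. The meta connectivity is `F/[CH:7]=[CH:8]/[CH:4]=[CH2:1].c1cc(C[CH:3]=[O:6])co1>>F[C@H:7]1[CH:8]=[CH:4][CH2:1][C@@H:3](Cc2ccoc2)[O:6]1`: C1-C3 and C7-O6 form. Each connectivity comes as an endo path and an exo path, which gives four paths from the same two molecules. On each of them C3-O6, C7-C8 and C4-C1 drop to single bonds, and C8-C4 rises to a double bond. The reacting atoms form a ring of six atoms at each transition state.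

From the structures alone, what should one guess? The forecaster reasoned that the fluorine on C7 would donate weakly through its lone pairs and put electron density on the far terminus C1. It reasoned that C3 would be the electrophilic end of the carbonyl and that C1-C3 would be the strongest forming bond. The forecaster judged that the ortho paths would be electronically mismatched. The forecaster expected that both ortho barriers would lie above both meta barriers. The forecaster argued that the saturated link on C3 would offer no attraction in the endo orientation, and that exo would lie below endo in each connectivity.

The setting, unless another is named: electronic energy, ωB97M-V/def2-TZVP//B3LYP-D3(BJ)/def2-SVP, the gas phase, with a barrier measured from the separated molecules. The blind forecast that the barriers would rise in the order the exo meta path, the endo meta path, the exo ortho path and the endo ortho path holds as far as the calculation tells them apart: in rising order of the barrier in electronic energy above the separated molecules at ωB97M-V/def2-TZVP//B3LYP-D3(BJ)/def2-SVP in the gas phase: the endo meta path, 21.1 kcal/mol, and the exo meta path, 21.4 kcal/mol, about the same; the endo ortho path, 25.2 kcal/mol, and the exo ortho path, 25.4 kcal/mol, about the same.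

What do the saddle points look like? The endo ortho structure has 2.02 Å for C7-C3 and 2.04 Å for C1-O6 at the transition state of the endo ortho path. How far has each new bond come on its way to the product? By bond order is meant the Wiberg bond order in the IAO basis, at B3LYP-D3(BJ)/def2-SVP. C7-C3 has covered 48% of the way to its product bond order at the transition state of the endo ortho path, and C1-O6 has covered 36% of the way to its product bond order. The transition state of the endo ortho path is central.

Does the other connectivity look any different? On the endo meta path the optimised structure has 2.02 Å for C1-C3 and 2.07 Å for C7-O6 at the transition state of the endo meta path. C1-C3 has covered 49% of the way to its product bond order, and C7-O6 has covered 29% of the way to its product bond order. The transition state of the endo meta path is early.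

The exo meta path is the next case to check, and here the calculation finds 2.05 Å for C1-C3 and 2.05 Å for C7-O6 at the transition state of the exo meta path. C1-C3 has covered 46% of the way to its product bond order, and C7-O6 has covered 30% of the way to its product bond order. The transition state of the exo meta path is early.

The exo ortho path remains, with 2.04 Å for C7-C3 and 2.03 Å for C1-O6 at the transition state of the exo ortho path. C7-C3 has covered 46% of the way to its product bond order, and C1-O6 has covered 37% of the way to its product bond order. The transition state of the exo ortho path is central.

Can the two meta barriers be told apart at all? The barrier in electronic energy above the separated molecules at ωB97M-V/def2-TZVP//B3LYP-D3(BJ)/def2-SVP in the gas phase of the endo meta path and that of the exo meta path lie 0.3 kcal/mol apart, which counts as about the same. The endo meta path and the exo meta path lie too close to name a winner.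

And across the two connectivities, with the endo paths side by side? The barrier in electronic energy above the separated molecules at ωB97M-V/def2-TZVP//B3LYP-D3(BJ)/def2-SVP in the gas phase of the endo meta path lies 4.1 kcal/mol below that of the endo ortho path. The same question goes to the exo ortho path: the barrier in electronic energy above the separated molecules at ωB97M-V/def2-TZVP//B3LYP-D3(BJ)/def2-SVP in the gas phase of the endo meta path lies 4.3 kcal/mol below that of the exo ortho path.

Which of the two new bonds has come further on the meta paths? At the transition state of the exo meta path, C1-C3 is further along than C7-O6, and at the transition state of the endo meta path, C7-O6 is less advanced than C1-C3.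

One quantity is still open, the energy of the products. In rising order of the reaction energy in electronic energy between the separate, relaxed molecules of the two sides at ωB97M-V/def2-TZVP//B3LYP-D3(BJ)/def2-SVP in the gas phase: the exo meta path, -37.0 kcal/mol; the endo meta path, -35.5 kcal/mol; the exo ortho path, -29.2 kcal/mol; the endo ortho path, -27.4 kcal/mol.

Does the reaction energy go along with the barrier here?

Among the four paths, in every pair that differs in both, the lower barrier in electronic energy above the separated molecules at ωB97M-V/def2-TZVP//B3LYP-D3(BJ)/def2-SVP in the gas phase goes with the lower reaction energy between the separate, relaxed molecules of the two sides.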